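Question: for the rearrangement `Oc1ccc(/[CH:7]=[CH:3]/[CH2:6][O:1][CH:5]=[CH2:2])cc1>>Oc1ccc([C@H:7]([CH2:2][CH:5]=[O:1])[CH:3]=[CH2:6])cc1`, through a boat-shaped ring of six reacting atoms, which bonds change, in what sequence, where does the transition state lie, and how high is the barrier?

The answer starts from the drawn structures. The reactant `[CH2:2]=[CH:5][O:1][CH2:6]/[CH:3]=[CH:7]/c1ccc(O)cc1` holds an oxygen atom, O1, between a vinyl group and an allyl chain. The vinyl group consists of C5, which is bonded to O1, and the terminal methylene C2. The allyl chain starts at the methylene C6 on O1, continues through C3 and ends at C7. C7 carries the para-hydroxyphenyl ring. C2 and C5 carry only hydrogen besides their chain neighbours. In the product `[CH2:6]=[CH:3][C@@H:7]([CH2:2][CH:5]=[O:1])c1ccc(O)cc1` the aryl ring still stands on C7, which is now a stereocentre joined to C2. C5 and O1 make up an aldehyde group, and C3 and C6 a terminal vinyl group. C2-C7 forms. O1-C6 breaks. C5-O1 rises to a double bond, and so does C6-C3. C2-C5 drops to a single bond, as does C3-C7.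

From the structures alone a forecaster expected a single continuous shift of six electrons, with no intermediate hidden along the way. The forecaster reasoned that the boat arrangement should cost something beyond the chair arrangement of the same substrate. It reasoned that the aryl group on C7 should steady the charge separation that was expected to develop in the allyl part, and that conjugation with the aryl ring should also steady the reactant a little. Weighing these, the forecaster expected a barrier close to that of an unsubstituted case with the boat penalty added. The forecaster argued that the carbon-oxygen bond should give way while the new carbon-carbon bond would still be long, since the vinyl ether oxygen was thought to favour dissociative character. It thought that the aryl group would delay the new bond further. The forecaster judged that the transition state should stand about midway between the two ends in geometry.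

Now the path itself, from the reactant end. Two conventions come in here: what follows is electronic energy at B3LYP-D3(BJ)/def2-SVP in the gas phase wherever nothing else is named, with each barrier counted from the minimum at the reactant end of the path, and the charges are IAO charges and the bond orders are of Wiberg's kind, in the IAO basis. The place to look near the start is the pair of atoms O1 and C6, set against the gap between C2 and C7: at 24% of the stretch of the path in which the bonds change the electronic energy at B3LYP-D3(BJ)/def2-SVP in the gas phase is 26.8 kcal/mol above the minimum at the reactant end of the path, with C2-C7 at 2.64 Å (bond order 0.11), O1-C6 at 1.84 Å (0.57). Next comes the top of the climb. The transition state comes at 42% of the stretch of the path in which the bonds change. The calculation finds a 30.0 kcal/mol barrier in electronic energy above the minimum at the reactant end of the path at B3LYP-D3(BJ)/def2-SVP in the gas phase. A single-point energy on the same geometry yields a 36.8 kcal/mol barrier in electronic energy above the minimum at the reactant end of the path at ωB97M-V/def2-TZVP//B3LYP-D3(BJ)/def2-SVP in the gas phase. On the height, the blind forecast of 31.0 kcal/mol for the barrier in electronic energy above the minimum at the reactant end of the path at B3LYP-D3(BJ)/def2-SVP in the gas phase lies 1.0 kcal/mol over the calculated value and counts as a hit. The blind forecast that the transition state would be central holds: judged by how far the bond changes have come, the transition state is central.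

What remains is the sequence of the two sigma bonds. O1-C6 reaches half of its change at 31% of the stretch of the path in which the bonds change, whereas C2-C7 reaches half of its change at 62% of that stretch. As for the timing, the blind forecast that O1-C6 would change before C2-C7 along the path holds: along the path O1-C6 changes before C2-C7. Regarding the form of the profile: the forecast that the path would run in one stage holds: the path has a single stage. The last place to look is the product end, where C2 and C7 have come close and O1 stands apart from C6: at 100% of the stretch of the path in which the bonds change the electronic energy at B3LYP-D3(BJ)/def2-SVP in the gas phase is 6.1 kcal/mol above the minimum at the reactant end of the path, with C2-C7 at 1.71 Å (bond order 0.88), O1-C6 at 2.57 Å (0.02).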